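How high is the barrier for this ring to move? You will have the answer at the end of this walk, but first look at the drawing.

`CN(C)S(=O)(=O)[N:1]1[CH2:2][C@@H:8]([NH:4][C:7](=O)Cn2ncc(Cl)c(Cl)c2=O)[CH2:3][CH2:5][CH2:6]1`

Start at N1, the ring nitrogen. It carries a sulfonyl group with its oxygens, and the sulfur of that group bears a dimethylamino group. Now walk round the ring: N1-C2, C2-C8, C8-C3, C3-C5, C5-C6 and C6-N1, all single bonds. What happens here is a piperidine ring passing out of its chair. The atoms in motion are the ring atoms themselves, the whole run C6-C5-C3-C8-C2-N1. The origin of both energies and geometries is a neural network potential, OrbMol v2.

What sits on that ring besides the sulfonyl group? On C8, flanked by C2 and C3, you find N4, an amide nitrogen bonded to the carbonyl carbon C7. From C7 a methylene group leads on to a chlorinated pyridazinone ring, at the far end of the arm.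

The drawing leaves several things open, and you can take them in turn. Which chair does the walk begin in? The chair is the one in which N4 on C8 is axial. The path starts from this chair, which need not be the lower one. Where does the ring go? A chair stands at the start and a twist-boat at the end. Does the arm on C8 stay still? C8-N4 turns as well on the way. What happens at the sulfonyl-bearing nitrogen? The total of the bond angles around N1 is about 350° in the chair, 345° at the top of the barrier and about 350° in the twist-boat. And what about the ring as a whole? The total pucker of the ring is 0.54 Å in the chair, 0.53 Å at the top of the barrier and 0.75 Å in the twist-boat.

Now for the energies. The potential imitates ωB97M-V with def2-TZVPD. With the shapes in hand, you can return to the opening question. Counting starts at the starting form, with gas-phase electronic energy, if nothing else is said. The chair faces a barrier of 10.4 kcal/mol in electronic energy. A single starting conformer underlies the barrier. The second minimum sits 4.5 kcal/mol above the first in electronic energy. From the twist-boat you read off 5.9 kcal/mol in electronic energy for the reverse step. Turn to the thermal terms and you find 10.6 kcal/mol as the free energy of activation at 298 K (low modes after Grimme). In free energy at 298 K the end lies at 4.5 kcal/mol against the start. This is the first leg of a ring inversion; the way on to the other chair was not computed.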